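Let us put the step on the board: `C[c:2]1[n:3][n:10][cH:6][n:8][n:1]1.CCO[C:5]#[CH:4]>>CCO[C:5]1=[CH:4][C@:2]2(C)[N:3]=[N:10][C@H:6]1[N:8]=[N:1]2`. Two bonds have to be made, C2-C4 and C6-C5, and nothing in the drawing breaks outright. The six-membered ring carries the methyl group on C2 and a hydrogen on C6, and these two carbons stand opposite each other across the ring. The alkyne brings C4, with its hydrogen, and C5, with the ethoxy group. C2 joins C4 and C6 joins C5, and a bridge of two carbons spans the old ring. Around that ring we redraw the bonds: N1-N8 and N3-N10 rise to double bonds, while C2-N1, C2-N3, N8-C6 and N10-C6 drop to single bonds. C4-C5 goes from a triple bond to a double bond.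

As drawn, from left to right, this step is a Diels-Alder reaction of an azine with an alkyne.

Two questions go on the board. How high is the barrier at the level where the geometry was found, and how far does that number differ at other levels on those structures? The saddle point and the minima on both sides were optimised at B3LYP-D3(BJ)/def2-SVP, and every other level here is a single point on that set of structures.

The setting, unless another is named: electronic energy, B3LYP-D3(BJ)/def2-SVP, the gas phase, with a barrier measured from the separated molecules. For these structures the calculation finds a 12.7 kcal/mol barrier at B3LYP-D3(BJ)/def2-SVP in the gas phase, in electronic energy, above the separated molecules. Beside it we write a reaction energy of -47.6 kcal/mol at B3LYP-D3(BJ)/def2-SVP in the gas phase, in electronic energy, between the separate, relaxed molecules of the two sides.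

We start the other levels with B3LYP/def2-SVP, which shares the basis set. Here the board carries a 21.3 kcal/mol barrier at B3LYP/def2-SVP//B3LYP-D3(BJ)/def2-SVP in the gas phase, in electronic energy, above the separated molecules. Its companion entry is a reaction energy of -40.4 kcal/mol at B3LYP/def2-SVP//B3LYP-D3(BJ)/def2-SVP in the gas phase, in electronic energy, between the separate, relaxed molecules of the two sides. In electronic energy in the gas phase, the change from B3LYP-D3(BJ)/def2-SVP to B3LYP/def2-SVP//B3LYP-D3(BJ)/def2-SVP raises the barrier, counted from the separated molecules, by 8.6 kcal/mol.

Next comes B3LYP-D3(BJ)/def2-TZVP, the geometry's own level with a change of basis set. The saddle point now stands at a 16.2 kcal/mol barrier at B3LYP-D3(BJ)/def2-TZVP//B3LYP-D3(BJ)/def2-SVP in the gas phase, in electronic energy, above the separated molecules. For the two ends of the step we note a reaction energy of -42.9 kcal/mol at B3LYP-D3(BJ)/def2-TZVP//B3LYP-D3(BJ)/def2-SVP in the gas phase, in electronic energy, between the separate, relaxed molecules of the two sides. In electronic energy in the gas phase, the change from B3LYP-D3(BJ)/def2-SVP to B3LYP-D3(BJ)/def2-TZVP//B3LYP-D3(BJ)/def2-SVP raises the barrier, counted from the separated molecules, by 3.5 kcal/mol.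

Then we write a new name on the board, M06-2X/6-31G(d). The computed entry is a 14.5 kcal/mol barrier at M06-2X/6-31G(d)//B3LYP-D3(BJ)/def2-SVP in the gas phase, in electronic energy, above the separated molecules. Under it goes a reaction energy of -51.1 kcal/mol at M06-2X/6-31G(d)//B3LYP-D3(BJ)/def2-SVP in the gas phase, in electronic energy, between the separate, relaxed molecules of the two sides. In electronic energy in the gas phase, the change from B3LYP-D3(BJ)/def2-SVP to M06-2X/6-31G(d)//B3LYP-D3(BJ)/def2-SVP raises the barrier, counted from the separated molecules, by 1.8 kcal/mol.

Two entries remain, ωB97X-D/6-311+G(d,p) and ωB97X-D/def2-TZVP, one functional with two basis sets. Taking them in that order, we have an 18.2 kcal/mol barrier at ωB97X-D/6-311+G(d,p)//B3LYP-D3(BJ)/def2-SVP in the gas phase, in electronic energy, above the separated molecules. With it stands a reaction energy of -47.9 kcal/mol at ωB97X-D/6-311+G(d,p)//B3LYP-D3(BJ)/def2-SVP in the gas phase, in electronic energy, between the separate, relaxed molecules of the two sides. In electronic energy in the gas phase, the change from B3LYP-D3(BJ)/def2-SVP to ωB97X-D/6-311+G(d,p)//B3LYP-D3(BJ)/def2-SVP raises the barrier, counted from the separated molecules, by 5.5 kcal/mol.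

For the remaining entry we write a 20.1 kcal/mol barrier at ωB97X-D/def2-TZVP//B3LYP-D3(BJ)/def2-SVP in the gas phase, in electronic energy, above the separated molecules. Alongside goes a reaction energy of -45.9 kcal/mol at ωB97X-D/def2-TZVP//B3LYP-D3(BJ)/def2-SVP in the gas phase, in electronic energy, between the separate, relaxed molecules of the two sides. In electronic energy in the gas phase, the change from B3LYP-D3(BJ)/def2-SVP to ωB97X-D/def2-TZVP//B3LYP-D3(BJ)/def2-SVP raises the barrier, counted from the separated molecules, by 7.4 kcal/mol.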